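`Fc1ccc(C[C:7]#[CH:3])cc1.C1CO[BH:1]O1`

Note to self, this one is a short read. C3 is the end carbon of a carbon-carbon triple bond and carries one hydrogen. C7, its partner in that triple bond, carries a methylene, and the methylene is joined to a benzene ring with fluorine para to it. B1 carries H1 and two oxygens, and those oxygens belong to a five-membered ring closed by two methylene carbons. The step as drawn: `Fc1ccc(C[C:7]#[CH:3])cc1.C1CO[BH:1]O1>>Fc1ccc(C/[CH:7]=[CH:3]/[B:1]2OCCO2)cc1`.

As drawn, from left to right, this step is a hydroboration of an alkyne by a free monomeric borane, boron and hydrogen adding to one side over four centres.

On the left stand two molecules: a terminal alkyne with its fluorinated benzyl group, and the cyclic borane. On the right stands one molecule, an alkene with the boron ring at one end and the benzyl group at the other. The new bonds are C3-B1 and C7-H1. The bond that is gone is B1-H1: H1 passes from B1 to C7. C3-C7 is drawn triple on the left and double on the right. C3 and C7 each have two neighbours on the left and three on the right. In the product, C3 carries B1 and one hydrogen, and C7 carries the former H1 and the methylene. B1 has C3 in place of H1, beside its two ring oxygens. Across C3-C7 the drawing puts B1 and the methylene on opposite sides, and that places B1 and H1 on the same side.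

The two levels differ in how the energy is computed, not in the structures: the geometries are those of B3LYP-D3(BJ)/def2-SVP; electronic energies in the gas phase are used throughout; by reaction energy is meant the difference between the separate, relaxed molecules of the two sides. From B3LYP/def2-SVP to B3LYP-D3(BJ)/def2-SVP this step's reaction energy goes from -49.5 kcal/mol to -53.4 kcal/mol; the shift is -3.9 kcal/mol. Over 155 counted steps of this class, the shift has its median at -5.3 kcal/mol; -7.7 kcal/mol to -4.1 kcal/mol holds eight of ten; this step is among those counted and lies over that span. For a further step of this class, take 5.3 kcal/mol off the value at B3LYP/def2-SVP, and the result estimates that step's reaction energy at B3LYP-D3(BJ)/def2-SVP; 2.4 kcal/mol is the margin (how far that span reaches from its median); what the margin covers is the shift's spread among the counted steps, not the error of either level. For this step the rule yields -49.5 kcal/mol less 5.3 kcal/mol, that is -54.8 kcal/mol; the calculation at B3LYP-D3(BJ)/def2-SVP has -53.4 kcal/mol, a gap of 1.4 kcal/mol, inside the margin; taken over unchanged, the value at B3LYP/def2-SVP would lie 3.9 kcal/mol from the one at B3LYP-D3(BJ)/def2-SVP; a step beyond the span's end nearer the median can still lie inside the margin, which is the span's longer side.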